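Start at the reactant end of the path, with the two partners as drawn: `COc1cccc([NH2+:7][BH3-:3])c1.C[N:8]=[CH2:5]>>COc1cccc([NH:7][BH2:3])c1.C[NH:8][CH3:5]`. The partner on the left is `[BH3-:3][NH2+:7]c1cccc(OC)c1`, and the one on the right is `[CH2:5]=[N:8]C`. In the left partner, N7 sits on a benzene ring that also carries a methoxy group in the meta position. N7 bears two hydrogens, one of them named H7, and a formal positive charge. B3, bonded to N7, bears three hydrogens, one of them named H3, and a formal negative charge. In the right partner, N8 carries a methyl group and is double-bonded to C5, a methylene end. The step drawn here, read from left to right, is a transfer of two hydrogens from an amine borane to an imine.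

Now read the right-hand side of the drawing. The former H7 sits on N8 and the former H3 sits on C5 in `C[NH:8][CH3:5]`, while N7 and B3 stay bonded in `[BH2:3][NH:7]c1cccc(OC)c1`, with the formal charges gone. So two bonds form, H7-N8 and H3-C5, and two bonds break, H7-N7 and B3-H3. C5-N8 drops to a single bond. The drawing alone leaves open where the transition state lies, how high it is, and whether these bonds change together or one after the other.

Two conventions come in here. Energies are given in electronic energy at B3LYP-D3(BJ)/def2-SVP in the gas phase and a barrier is counted from the complex of the two partners, unless something else is named. Charges are IAO charges and bond orders are Wiberg bond orders in the IAO basis.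

Now watch H7, between N7 and N8, and H3, between B3 and C5: the point at 25% of the stretch of the path in which the bonds change has an electronic energy at B3LYP-D3(BJ)/def2-SVP in the gas phase of 12.5 kcal/mol above the complex of the two partners, with 1.47 Å for H7-N8 (bond order 0.25), 1.97 Å for H3-C5 (0.08), 1.11 Å for H7-N7 (0.63), 1.24 Å for B3-H3 (0.88). Where does the transition state for moving H7 and H3 lie? The transition state is reached at 37% of the stretch of the path in which the bonds change. Moving H7 and H3 over it means a barrier of 16.8 kcal/mol above the complex of the two partners, in electronic energy at B3LYP-D3(BJ)/def2-SVP in the gas phase. For the same H7 and H3 transfer, the calculation also gives a barrier of 21.2 kcal/mol above the complex of the two partners, in electronic energy at ωB97M-V/def2-TZVP//B3LYP-D3(BJ)/def2-SVP in the gas phase. How far have H7-N7, H7-N8, B3-H3 and H3-C5 moved at that point? At the transition state the four forming and breaking bonds stand, on average, at 36% of their change in bond order; under 40% counts as early and over 60% as late, so it is early; the per cent of the stretch measures something else, the place on the way.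

Do H7-N7 and B3-H3 change together or one after the other? Along the path H7-N7 changes before B3-H3. On the forming side, with H7-N8 and H3-C5, along the path H3-C5 lags behind H7-N8. The path has a single stage.

Back to H3 at B3 and C5, and H7 at N7 and N8: the point at 75% of the stretch of the path in which the bonds change has an electronic energy at B3LYP-D3(BJ)/def2-SVP in the gas phase of 5.7 kcal/mol below the complex of the two partners, with 1.02 Å for H7-N8 (bond order 0.84), 1.21 Å for H3-C5 (0.75), 1.83 Å for H7-N7 (0.06), 1.73 Å for B3-H3 (0.18). The path goes on beyond the point at 75% of that stretch: the energy there is still 22.0 kcal/mol above the minimum at the product end of the path. Overall, the step has a reaction energy that comes to -27.7 kcal/mol between the minima at the two ends of the path, in electronic energy at B3LYP-D3(BJ)/def2-SVP in the gas phase.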